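Notes on this step, structures up front: `Oc1ccc(C2=N[N:6](c3ccccc3)[CH2:2]C2)cc1.O=C1[N:3]([O:9])C(c2ccccc21)=O>>c1c(ccc(C2C[CH:2][N:6](c3ccccc3)N=2)c1)O.C1([N:3](C(c2c1cccc2)=O)[OH:9])=O`.

Groups before anything else. The substrate has a five-membered ring holding two adjacent nitrogens. C2 is a ring methylene carbon: it carries H2 and one other hydrogen, and it is bonded to N6. N6 bears a phenyl group and is also bonded to the second ring nitrogen. That nitrogen has a double bond to the ring carbon with the hydroxyphenyl group. On the other partner, the phthalimide oxyl, O9 sits on N3, and N3 stands between two carbonyl groups. O9 carries the unpaired electron as drawn.

The reaction is a hydrogen atom transfer to the phthalimide N-oxyl radical.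

So C2-H2 breaks and H2-O9 forms. In the product, C2 carries the unpaired electron, with N6 right beside it, and O9 bears the former H2.

Questions to keep open: where does H2 sit between C2 and O9 in the transition structure? What happens to the bonds next to the reacting atoms, N6-C2 and N3-O9? How high is the barrier, and where does the step end?

H2 first. The transition state has 1.34 Å for H2-O9 and 1.25 Å for C2-H2. The bonded partners of H2 give the scale: a C2-H2 distance of 1.09 Å at the path's start, and an H2-O9 distance of 0.99 Å at the path's product end.

Now the neighbours. N6-C2 is drawn as a single bond on both sides, and the calculation finds N6-C2 at 1.46 Å at the reactant end of the path, an N6-C2 distance of 1.41 Å at the transition state and an N6-C2 distance of 1.38 Å at the path's end. N3-O9 is drawn single on both sides as well, with N3-O9 measuring 1.25 Å at the path's start, an N3-O9 distance of 1.33 Å in the transition structure and an N3-O9 distance of 1.36 Å at the path's product end.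

On to the energies: values are gas-phase electronic energy, counted from the two partners' complex. The source of both energies and geometries is OrbMol v2 (a neural network potential). The potential was built to copy ωB97M-V with def2-TZVPD. A small network taught on like steps at the potential's target DFT level adjusted the electronic energies and left the geometries unchanged.

The calculation puts the step at a 15.1 kcal/mol barrier. The step comes with a 3.8 kcal/mol reaction energy, between the two end minima, with the products still together as one complex. One conformer and arrangement of the partners was followed, and a lower one may exist. Electronic energies contain no zero-point energy, and a hydrogen moves in this step.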